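`[H]/N=C(\C)[NH:4][O:8][CH3:9]`

A methoxy group and a hydrogen sit on N4 of the reactant, and next to N4 stands an amidine carbon that carries a methyl group and a double bond to an imine nitrogen bearing one hydrogen: `[H]/N=C(\C)[NH:4][O:8][CH3:9]>>[H]/N=C(\C)[N@@H+:4]([O-:8])[CH3:9]`. The bonds that change in this step: a carbon-nitrogen bond forms and a carbon-oxygen bond breaks; the members of its class, steps that start from one molecule, drawn from two public data sets and recomputed here, share this pattern. Of a structure only the changing bonds, and which of them have an atom in common, decide on membership; 10 non-hydrogen atoms is the largest member's size. The reactant is a single open-chain molecule with no formal charge on any atom. O8 is the middle atom of the chain from N4 to C9, bonded to these two atoms and to nothing else. C9 is the methyl carbon of the methoxy group: it bears three hydrogens, and O8 is its one neighbour other than hydrogen. The bond that forms and the bond that breaks have C9 in common, and the methyl group passes from O8 to N4 in the same step. In the product, C9-N4 is the new bond, and N4 bears four different substituents, with a configuration marked at that atom in the drawing, and a formal positive charge. C9-O8 is lost, and O8, bonded to N4 alone, bears a formal negative charge. On geometries from B3LYP-D3(BJ)/def2-SVP throughout: electronic energies in the gas phase, with barriers from the minimum at the reactant end of the path. This step's barrier reads 77.6 kcal/mol at B3LYP/def2-SVP and 77.2 kcal/mol at B3LYP-D3(BJ)/def2-SVP, a move by -0.4 kcal/mol. That move has a median of -0.8 kcal/mol in its class (120 steps computed alike) and runs from -1.8 kcal/mol to -0.2 kcal/mol in eight of ten: this step lies inside that span. The class's median move, -0.8 kcal/mol, is smaller than the allowance, so it is the allowance that counts; for a next step of this class computed alike, add the class's median to its barrier at B3LYP/def2-SVP and allow 1.0 kcal/mol either way for the barrier at B3LYP-D3(BJ)/def2-SVP: of the steps counted, eight of ten or more bear that out. Left as it stands, this step's 77.6 kcal/mol at B3LYP/def2-SVP lies 0.4 kcal/mol from its barrier at B3LYP-D3(BJ)/def2-SVP; with the median added the sum reads 76.8 kcal/mol and misses by 0.4 kcal/mol: within the allowance. This step is one of the 120 steps counted.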